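`[CH:1]#[N+:6][O-:5].COC(=O)[C:7]1=[CH:9]C(=O)C=CC1=O`

One group changes between these two reactions: the group on C7 is a methoxycarbonyl group in one and a chlorine atom in the other. The ring with the methoxycarbonyl group is `COC(=O)[C:7]1=[CH:9]C(=O)C=CC1=O`, and the ring with the chlorine atom is `O=C1C=CC(=O)[CH:9]=[C:7]1Cl`. The other molecule, `[CH:1]#[N+:6][O-:5]`, is the same in both. Drawn out, the methoxycarbonyl member runs `[CH:1]#[N+:6][O-:5].COC(=O)[C:7]1=[CH:9]C(=O)C=CC1=O>>COC(=O)[C@:7]12C(=O)C=CC(=O)[C@H:9]1[CH:1]=[N:6][O:5]2`, and the chloro member runs `[CH:1]#[N+:6][O-:5].O=C1C=CC(=O)[CH:9]=[C:7]1Cl>>O=C1C=CC(=O)[C@H:9]2[CH:1]=[N:6][O:5][C@@:7]12Cl`.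

Two bonds form, C1-C9 and O5-C7, and they close a new ring of five atoms through C1, N6, O5, C7 and C9. C9-C7 drops to a single bond, and C1-N6 drops from a triple to a double bond. The group that changes therefore sits right on a reacting atom: C7 gains a bond, and its neighbour C9 gains the other one. What does a swap at that spot do to the barrier? Does it touch the bond made at C7 itself, or the bond made one atom away?

Energies come in here. The setting, unless another is named: electronic energy, ωB97M-V/def2-TZVP//B3LYP-D3(BJ)/def2-SVP, the gas phase, with a barrier measured from the separated molecules. In the calculation, from the chloro member to the methoxycarbonyl member the barrier in electronic energy above the separated molecules at ωB97M-V/def2-TZVP//B3LYP-D3(BJ)/def2-SVP in the gas phase goes down by 3.0 kcal/mol, from 12.0 kcal/mol to 9.0 kcal/mol.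

Now to each transition state. By bond order is meant the Wiberg bond order in the IAO basis, at B3LYP-D3(BJ)/def2-SVP. In the methoxycarbonyl member, the carbonyl of the ester group on C7 is s-cis there, its oxygen on the same side of its bond to C7 as the double bond C9-C7.

The swap sits on C7. The bond to look at is O5-C7, and then C1-C9. How long are they at the transition state, and how evenly have they come on? Set side by side, the two members are about the same in the C1-C9 distance, the O5-C7 distance, the mean share of their change in bond order that the two forming bonds have made and the synchronicity, all at the transition state.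

Which of the two new bonds has come further within each member? For the ester, C1-C9 is further along than O5-C7 at the transition state of the methoxycarbonyl member. For the chlorine, C1-C9 is further along than O5-C7 at the transition state of the chloro member.

And where on the path does the saddle point sit? The transition state is early in both members.

The step ends at `COC(=O)[C@@]12ON=C[C@@H]1C(=O)C=CC2=O` for the methoxycarbonyl member and at `O=C1C=CC(=O)[C@]2(Cl)ON=C[C@H]12` for the chloro member. Over the whole step, the reaction energy in electronic energy between the separate, relaxed molecules of the two sides at ωB97M-V/def2-TZVP//B3LYP-D3(BJ)/def2-SVP in the gas phase for the chloro member, -42.1 kcal/mol, and that for the methoxycarbonyl member, -43.0 kcal/mol, are about the same.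

One last look at the pair of barriers: the barrier in electronic energy above the separated molecules at B3LYP-D3(BJ)/def2-SVP in the gas phase for the methoxycarbonyl member, 3.9 kcal/mol, is lower than that for the chloro member, 7.3 kcal/mol.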